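What does a reader see first in `O=c1cc[nH][cH:9][n:7]1`? The forecaster thought of a hydrogen walking from one ring atom to its neighbour. As drawn, H9 sits on C9, the carbon between the two ring nitrogens of a six-membered ring, and in `O=c1cc[nH+][c-:9][nH:7]1` the same hydrogen sits on N7. C9-H9 breaks and N7-H9 forms, and no other atom is exchanged.

What would have to be known to name a barrier? The forecaster reasoned that the product, with a bare carbon flanked by two nitrogens, should lie well above the starting tautomer. It reasoned further that the hydrogen would have to pass through a tight three-membered arrangement with poor overlap, so that the barrier should stand clearly above the product's energy. From these two thoughts the forecaster concluded on its value for the climb.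

Where would the hydrogen be at the top? The forecaster argued that a climb of this kind should put the transition state close to the product side, and it expected a late position. It pictured the hydrogen bridging the two atoms, with C9-H9 expected to be stretched somewhat beyond N7-H9.

Now the geometry, one bond at a time. What is the starting point for the carbon-hydrogen bond? The optimised reactant has a C9-H9 distance of 1.10 Å at the reactant end of the path. How long is it at the saddle point, where the reacting atoms form a ring of three atoms? There the structure shows a C9-H9 distance of 1.29 Å at the transition state. On this length, the forecast of 1.33 Å for C9-H9 is 0.04 Å longer than the calculated value and counts as a hit. The other side of the bridge is the bond to nitrogen. The saddle point has an N7-H9 distance of 1.26 Å, and the bond settles at an N7-H9 distance of 1.02 Å at the product end of the path. The blind forecast of 1.29 Å for N7-H9 at the transition state is 0.03 Å longer than the calculated value and counts as a hit.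

Lengths alone do not tell how the electrons have moved, and a convention is needed for that question: charges are IAO charges and bond orders are Wiberg bond orders in the IAO basis, at B3LYP-D3(BJ)/def2-SVP. What happens to the hydrogen itself? It carries a charge of 0.15 e on H9 at the reactant end of the path and a charge of 0.34 e on H9 at the transition state. And the carbon it leaves? C9 starts with a charge of 0.13 e on C9 at the reactant end of the path and reaches a charge of -0.09 e on C9 at the transition state. The receiving nitrogen has a charge of -0.33 e on N7 at the reactant end of the path and a charge of -0.35 e on N7 at the transition state.

How much bond is there on each side of the bridge? The analysis finds a C9-H9 bond order of 0.47 and an N7-H9 bond order of 0.39. The ring bond between the two heavy atoms also takes part, with a C9-N7 bond order of 1.61. How far along is each change? For the bond to carbon, C9-H9 stands at 49% of its change in bond order; for the bond to nitrogen, N7-H9 stands at 43% of its change in bond order. In the calculation on average the two forming and breaking bonds stand at 46% of their change in bond order, and the path runs in one stage. As to where the saddle point lies, the blind forecast that the transition state would be late does not hold: this is a central transition state.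

The remaining question is the height, and an energy needs its convention stated: barriers are counted from the minimum at the reactant end of the path; unless something else is named they are given in electronic energy, in the gas phase, at ωB97M-V/def2-TZVP//B3LYP-D3(BJ)/def2-SVP. What separates the two tautomers? The two ends of the path are connected by a reaction energy in electronic energy between the minima at the two ends of the path at ωB97M-V/def2-TZVP//B3LYP-D3(BJ)/def2-SVP in the gas phase that comes to 15.8 kcal/mol. And the climb to the three-atom ring? The hydrogen shift faces a 74.0 kcal/mol barrier in electronic energy above the minimum at the reactant end of the path at ωB97M-V/def2-TZVP//B3LYP-D3(BJ)/def2-SVP in the gas phase. Against that figure, the blind forecast of 52.0 kcal/mol for the barrier in electronic energy above the minimum at the reactant end of the path at ωB97M-V/def2-TZVP//B3LYP-D3(BJ)/def2-SVP in the gas phase lies 22.0 kcal/mol under the calculated value.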